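A: The forecaster could see the two structures and the bonds that change, and it could see no number of the calculation. The step as drawn is `CC(C)/[N:8]=[CH:3]/[CH:4]=[CH:1]\[O:6][C:2](C)=O>>CC(C)[N:8]([C:2](C)=O)/[CH:3]=[CH:4]\[CH:1]=[O:6]`.

B: Read the left side for me.

A: C2 carries a methyl group and a carbonyl oxygen, and it is bonded to O6. From O6 a chain runs through C1 and C4 to C3, and C3 is double-bonded to N8. C4 and C1 share the other double bond of the chain. N8 also carries the isopropyl group.

B: And the right side?

A: C2 keeps its methyl group and its carbonyl oxygen, but it now sits on N8. N8 has three single bonds, to the isopropyl group, to C2 and to C3. O6 is a carbonyl oxygen on C1. So N8-C2 forms and O6-C2 breaks. C3-C4 rises to a double bond and C1-O6 rises to a double bond, while N8-C3 drops to a single bond and C4-C1 drops to a single bond.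

A: As drawn, from left to right, this step is a 1,5-shift of an acyl group from oxygen to nitrogen.

B: What did the forecaster make of the transition state?

A: The forecaster reasoned that the amide carbonyl and the conjugated enal should lie clearly below the imine and the enol acetate. It reasoned that such a step should have no late transition state. A carbonyl carbon being pyramidalised while the whole pi system shifts should rule out a very early one. It expected a central transition state.

B: And the two bonds at C2?

A: The forecaster pictured C2 as a partly formed tetrahedral centre shared by N8 and O6. It expected N8-C2 to be somewhat longer than O6-C2, with both lengths typical of such a centre.

B: What about the height of the barrier?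

A: The forecaster reasoned that the barrier should come from the lost imine conjugation and the pyramidalising of C2. It judged the lone pair on N8 a reasonably good nucleophile.

B: Now the calculation. What kind of saddle point does it find?

A: The optimised transition state has a single imaginary frequency of 316i cm-1. Of the stretching of the two forming and breaking bonds in the imaginary mode, N8-C2 makes up 76%, and of the stretching of the two forming and breaking bonds in the imaginary mode, O6-C2 makes up 24%.

B: How high does it lie?

A: Barriers are counted from the minimum at the reactant end of the path; unless something else is named they are given in electronic energy, in the gas phase, at ωB97M-V/def2-TZVP//B3LYP-D3(BJ)/def2-SVP. The calculation arrives at a barrier in electronic energy above the minimum at the reactant end of the path at ωB97M-V/def2-TZVP//B3LYP-D3(BJ)/def2-SVP in the gas phase that comes to 10.4 kcal/mol. The blind forecast of 27.0 kcal/mol for the barrier in electronic energy above the minimum at the reactant end of the path at ωB97M-V/def2-TZVP//B3LYP-D3(BJ)/def2-SVP in the gas phase came out 16.6 kcal/mol too high.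

B: Take the forming bond next. What are its lengths along the path?

A: The computed path has N8-C2 measuring 1.42 Å at the product end of the path and N8-C2 measuring 1.86 Å at the transition state. The forecast of 1.90 Å for N8-C2 came out 0.04 Å too long, which counts as a hit.

B: And the bond to the oxygen?

A: That one runs from O6-C2 measuring 1.38 Å at the reactant end of the path to O6-C2 measuring 1.56 Å at the transition state. The forecast of 1.80 Å for O6-C2 came out 0.24 Å too long.

B: What do the atoms at the two ends of the transfer carry?

A: The charges are IAO charges and the bond orders are of Wiberg's kind, in the IAO basis, at B3LYP-D3(BJ)/def2-SVP. The reactant end has N8 with a charge of -0.28 e at the reactant end of the path, and the saddle point has N8 with a charge of -0.19 e at the transition state. For the acyl carbon the pair is C2 with a charge of 0.54 e at the reactant end of the path and C2 with a charge of 0.51 e at the transition state. The oxygen's pair is O6 with a charge of -0.32 e at the reactant end of the path and O6 with a charge of -0.35 e at the transition state.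

B: Then the bond orders, around the whole array of atoms.

A: The two bonds at C2 show a bond order of 0.46 for N8-C2 and a bond order of 0.67 for O6-C2. Along the chain the saddle point has a bond order of 1.22 for C3-C4 and a bond order of 1.26 for C1-O6. Beside them stand a bond order of 1.66 for N8-C3 and a bond order of 1.56 for C4-C1.

B: How far have the two bonds at C2 come on their way?

A: N8-C2 stands at 42% of its change in bond order, and O6-C2 stands at 32% of its change in bond order. On average the two forming and breaking bonds stand at 37% of their change in bond order. For this pair the calculation reports a synchronicity of 0.86 at the transition state. The blind forecast that the transition state would be central does not hold: this is an early transition state.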